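`CCOC(=O)[C@H:6]1[CH:2]=[N:8][CH2:7]1>>CCOC(=O)/[CH:6]=[CH:2]\[N:8]=[CH2:7]`

`O=[N+]([O-])[C@H:6]1[CH:2]=[N:8][CH2:7]1>>O=[N+]([O-])/[CH:6]=[CH:2]\[N:8]=[CH2:7]`

Each of the two reactions drawn here, read from left to right, is a four-electron ring opening of a 1-azetine.

A single group separates the two structures: C6 bears an ethoxycarbonyl group in the ethoxycarbonyl member and a nitro group in the nitro member. Each reactant is a four-membered ring of C6, C2, N8 and C7, with a double bond between C2 and N8; C7 is a methylene carbon, and C6 also bears one hydrogen. In both reactions the C6-C7 bond breaks and no new bond forms. The C2-N8 bond drops to a single bond. The C6-C2 bond rises to a double bond, and the N8-C7 bond rises to a double bond. The changed group stands directly on C6, an atom of the breaking bond, and C2 is the ring atom next to it. Each product is an open chain of C7, N8, C2 and C6, with a terminal methylene at C7 and the changed group on C6 at the other end.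

All barriers here are electronic energies from one level, B3LYP-D3(BJ)/def2-SVP; gaps of 1.0 kcal/mol or less are left uncalled; one set of geometries, from the gas phase, serves both media; either member's barrier starts from the reactant at its lowest located minimum. The ethoxycarbonyl member comes to a barrier of 31.6 kcal/mol in the gas phase, the nitro member to one of 35.1 kcal/mol; the gap is 3.5 kcal/mol, and the lower barrier is the ethoxycarbonyl member's. The barriers in a conductor-like polarizable continuum model of acetonitrile are 31.1 kcal/mol for the ethoxycarbonyl member and 34.5 kcal/mol for the nitro member; the gap is 3.4 kcal/mol, and the lower barrier is the ethoxycarbonyl member's. Between the gas phase and the conductor-like model of acetonitrile the two barriers move by -0.5 kcal/mol (the ethoxycarbonyl member) and -0.6 kcal/mol (the nitro member): the gap (the nitro member's barrier less the ethoxycarbonyl member's) goes from +3.5 kcal/mol to +3.4 kcal/mol and so moves by 0.1 kcal/mol. Across 399 counted pairs of 336 reactions in this class, the median size of a barrier's move is 0.4 kcal/mol, that of a gap's move 0.4 kcal/mol; 0.9 kcal/mol or less holds for eight of ten gaps; 266 of the pairs have a gap that is called in the gas phase: in the conductor-like model of acetonitrile the order is kept in 248 of these, turned round in none and too close to call in 18; the count holds this pair too. When a further pair of the class is taken up, the gap in the conductor-like model of acetonitrile is usually found within 0.9 kcal/mol of the gap in the gas phase; a single barrier moves no further here than a gap: 0.4 kcal/mol in the median against 0.4 kcal/mol; these numbers are on the change of medium alone, not on how true the continuum model is. For this pair the gap's move is 0.1 kcal/mol: within the 0.9 kcal/mol of eight in ten; the order of the two holds, with the ethoxycarbonyl member the lower in the gas phase as in the conductor-like model of acetonitrile.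

How often such an estimate holds was counted on some computed cases of the class; for further cases it may hold less often.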